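What does one extra methyl group on the carbon that moves do to the barrier of this shift?

Let us begin with what the drawings tell us. The hydrogen member is `[CH3:4][C:8](=O)[CH:5]=[C:7]=N` and the methyl member is `C[CH2:4][C:8](=O)[CH:5]=[C:7]=N`. In each, C8 is the carbonyl carbon: it carries the oxygen, it is bonded to C5, and it holds C4 as its third neighbour. C5 is doubly bonded to C7, and C7 is doubly bonded to the nitrogen. In the hydrogen member C4 is a methyl carbon with three hydrogens. In the methyl member C4 is a methylene carbon with a methyl group on it.

Written with labels on the reacting atoms, the hydrogen member runs `N=[C:7]=[CH:5][C:8](=O)[CH3:4]>>[H]/N=[C:7](\[CH:5]=[C:8]=O)[CH3:4]`. The bond C4-C8 breaks and the new bond C4-C7 forms, while C8-C5 rises to a double bond and C5-C7 drops to a single bond. At the transition state the reacting atoms form a ring of four atoms. The one change between the members therefore sits directly on C4, an atom that loses one bond and gains another.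

The forecaster pictured C4 bridged between C8 and C7 in the transition state. The forecaster reasoned that this carbon would be underbonded and short of electrons. It argued that the barrier would hang on how well C4 could tolerate that state. The forecaster expected the extra methyl group to stabilize such a carbon. The forecaster expected a more substituted C4 to make a weaker bond to C8 as well. The forecaster concluded that the methyl member would have the lower barrier, and it guessed the size of the gap as well.

Energies come in here, and one convention covers them: unless something else is named, an energy here is an electronic energy at ωB97M-V/def2-TZVP on geometries from B3LYP-D3(BJ)/def2-SVP in the gas phase, and a barrier is counted from the minimum at the reactant end of the path. The order of the two barriers comes first: the blind forecast that the methyl member would have the lower barrier holds: the barrier in electronic energy above the minimum at the reactant end of the path at ωB97M-V/def2-TZVP//B3LYP-D3(BJ)/def2-SVP in the gas phase for the methyl member, 63.3 kcal/mol, is lower than that for the hydrogen member, 64.4 kcal/mol. The blind forecast of 2.5 kcal/mol for the gap by which the methyl member would lie below the other, both barriers taken in electronic energy above the minimum at the reactant end of the path at ωB97M-V/def2-TZVP//B3LYP-D3(BJ)/def2-SVP in the gas phase, came out 1.4 kcal/mol too large, which counts as a hit. From the hydrogen member to the methyl member, the barrier in electronic energy above the minimum at the reactant end of the path at ωB97M-V/def2-TZVP//B3LYP-D3(BJ)/def2-SVP in the gas phase of the methyl member lies 1.1 kcal/mol below that of the hydrogen member.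

Next, take the two transition states side by side. Two terms will help here: by bond order is meant the Wiberg bond order in the IAO basis, by charge the IAO charge, at B3LYP-D3(BJ)/def2-SVP. The bonds to ask about are the two at the changed carbon, C4-C8 and C4-C7. For those bonds and their neighbours, the two members are about the same in the mean share of their change in bond order that the two forming and breaking bonds have made, the charge on C8, the charge on C7 and the synchronicity, all at the transition state. Placed on the path, the transition state is central in both members. Next stands C4 itself, the atom that carries the added group: the charge on C4 at the transition state of the methyl member, -0.36 e, is more positive than that at the transition state of the hydrogen member, -0.54 e.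

Then comes the end of the step. The products are `[H]/N=[C:7](/[CH3:4])[CH:5]=[C:8]=O` and `[H]/N=[C:7](\[CH:5]=[C:8]=O)[CH2:4]C`, each with C4 bonded to C7. For the two steps as a whole, the reaction energy in electronic energy between the minima at the two ends of the path at ωB97M-V/def2-TZVP//B3LYP-D3(BJ)/def2-SVP in the gas phase for the hydrogen member, -3.3 kcal/mol, and that for the methyl member, -3.4 kcal/mol, are about the same.

Finally, the barriers at the geometry's own level: the calculation has a 62.3 kcal/mol barrier in electronic energy above the minimum at the reactant end of the path at B3LYP-D3(BJ)/def2-SVP in the gas phase for the hydrogen member, set beside a 61.1 kcal/mol barrier in electronic energy above the minimum at the reactant end of the path at B3LYP-D3(BJ)/def2-SVP in the gas phase for the methyl member.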